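`C/[N:1]=[N:8]/[C:7](C)(C)[C:3](=O)O`

You have to make C3-N8 and break C7-C3 in this step: `C/[N:1]=[N:8]/[C:7](C)(C)[C:3](=O)O>>C/[N:1]=[N+:8](\[C:3](=O)O)[C-:7](C)C`. The class of this step gathers steps that start from one molecule, drawn from two public data sets and recomputed alike, in each of which, as here, a carbon-nitrogen bond forms and a carbon-carbon bond breaks. For the class it counts which bonds change and which of them share an atom, nothing else in the molecule; no member has more than 10 non-hydrogen atoms.

What is the reactant? Read it from the left: a methyl group on N1, a double bond from N1 to N8, and then a single bond from N8 to C7. What does C7 carry? It has two methyl groups and a carboxylic acid group, whose carbon is C3, and it bears no hydrogen. C3 has a carbonyl oxygen and a hydroxyl oxygen, and no atom of the reactant has a formal charge. Where does the carboxylic acid group go? It leaves C7 and ends up on N8, the next atom along the chain, with its two oxygens still on C3. At the saddle point C3, C7 and N8 form a three-membered ring, and N1 lies outside it. What is new in the product? You find the C3-N8 bond, a positive formal charge on N8, which now has N1, C3 and C7 as neighbours, and a negative formal charge on C7, which now bears the two methyl groups and N8.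

The geometries come from B3LYP-D3(BJ)/def2-SVP; the barriers, electronic energies in the gas phase, count from the minimum at the reactant end of the path. Between B3LYP-D3(BJ)/def2-SVP and ωB97M-V/def2-TZVP this step's barrier moves by +7.8 kcal/mol: from 48.2 kcal/mol to 56.0 kcal/mol. In its class, 297 steps computed alike, the same change comes to -1.9 kcal/mol in the median and to between -5.2 kcal/mol and +5.7 kcal/mol in eight of ten: this step lies over the upper end of that span. Here the allowance outweighs the class's median move, -1.9 kcal/mol; for a next step of this class computed alike, add the class's median to its barrier at B3LYP-D3(BJ)/def2-SVP and allow 7.6 kcal/mol either way for the barrier at ωB97M-V/def2-TZVP: in the class itself that held for eight of ten or more of the steps. Taken as it is, this step's barrier at B3LYP-D3(BJ)/def2-SVP misses the one at ωB97M-V/def2-TZVP by 7.8 kcal/mol; with the median added it reads 46.3 kcal/mol and misses by 9.7 kcal/mol: outside the allowance; on this step the median added makes the miss larger, not smaller. This step is itself among the 297 steps counted.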